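The forecaster pictured `c1ccc([N+:3](=[CH2:4])[O-:9])cc1.CC[C:6]#[C:7]C>>CC[C:6]1=[C:7](C)[O:9][N:3](c2ccccc2)[CH2:4]1` as a single event in which both new bonds would form in one transition state. As drawn, from left to right, this step is a 1,3-dipolar cycloaddition of a nitrone to an alkyne. In this step, partner A is `[CH2:4]=[N+:3]([O-:9])c1ccccc1`, which bears N3, C4 and O9, and partner B is `C[C:7]#[C:6]CC`, which bears C6 and C7. As drawn, partner A has a phenyl group on N3, a double bond from N3 to C4, a positive charge on N3 and a negative charge on O9. Partner B has an ethyl group on C6 and a methyl group on C7, with a triple bond between those two carbons. The product is a five-membered ring of C4, N3, O9, C7 and C6. Two bonds must form, C4-C6 and O9-C7, and the formal charges of partner A are gone from the product.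

The forecaster judged the two partners poorly matched. It reasoned that partner B, with two alkyl groups and no activating group, would be neither a good electrophile nor a strong nucleophile. It argued that the phenyl group would spread out the dipole of partner A and make it less reactive, which is probably mistaken, as a phenyl on the central nitrogen can do little to delocalise the dipole's charges. The forecaster expected a further cost for bending the alkyl groups of partner B out of line. It expected a loss of entropy when the two molecules combined. The forecaster concluded that all of these costs would push the barrier up.

The forecaster thought of C4 as the softer end of partner A and mistook it for the more nucleophilic end, which in a nitrone is the oxygen. It expected C4 to form its bond to C6 ahead of the oxygen. C4-C6 should then be the shorter of the two forming bonds, with O9-C7 somewhat longer. The forecaster reasoned that the ring would force both bonds to develop together. It argued that distortion would dominate the barrier, and it judged the transition state to be central.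

Now to the calculation. Unless something else is named, barriers are counted from the separated molecules and given in free energy (low modes after Grimme, 1 M), in the gas phase, at ωB97M-V/def2-TZVP//B3LYP-D3(BJ)/def2-SVP. A synthetic chemist wants the height of the climb before anything else. For this pair the calculation returns a 24.7 kcal/mol barrier at ωB97M-V/def2-TZVP//B3LYP-D3(BJ)/def2-SVP in the gas phase, in free energy (low modes after Grimme, 1 M), above the separated molecules. The blind forecast of 29.0 kcal/mol for the barrier in free energy (low modes after Grimme, 1 M) above the separated molecules at ωB97M-V/def2-TZVP//B3LYP-D3(BJ)/def2-SVP in the gas phase lies 4.3 kcal/mol over the calculated value. Across the whole step the calculation reports a reaction energy of -36.9 kcal/mol at ωB97M-V/def2-TZVP//B3LYP-D3(BJ)/def2-SVP in the gas phase, in free energy (low modes after Grimme, 1 M), between the separate, relaxed molecules of the two sides.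

Next comes the geometry of the two new bonds. The optimised structure has C4-C6 at 2.18 Å at the transition state. The forecast of 2.18 Å for C4-C6 is exactly the calculated value and counts as a hit. The carbon-oxygen bond on the other side of the ring comes with O9-C7 at 2.24 Å. The forecast of 2.30 Å for O9-C7 is 0.06 Å longer than the calculated value and counts as a hit. For comparison, the product has C4-C6 at 1.51 Å at the product end of the path and O9-C7 at 1.37 Å.

Then the frontier orbitals of the two partners. Set side by side, the gap from the HOMO of partner B to the LUMO of partner A at B3LYP-D3(BJ)/def2-SVP, 5.2 eV, is smaller than the gap from the HOMO of partner A to the LUMO of partner B at B3LYP-D3(BJ)/def2-SVP, 7.4 eV. For what comes next, the bond orders are of Wiberg's kind, in the IAO basis and the charges are IAO charges, at B3LYP-D3(BJ)/def2-SVP. How much charge has moved between the partners? Here partner A has taken up 0.03 e of charge at the transition state, and partner B has given up 0.03 e of charge at the transition state.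

What has happened to the bonds themselves? Looking along the whole path, along the path the bonds change in one stage. The two new bonds carry a bond order of 0.33 for C4-C6 at the transition state and a bond order of 0.25 for O9-C7. The bonds already in place carry a bond order of 1.37 for C4-N3, a bond order of 2.45 for C6-C7 and a bond order of 1.23 for N3-O9. C4-C6 has made 33% of its change in bond order, and O9-C7 has made 24% of its change in bond order. The two forming bonds have made 29% of their change in bond order on average, alongside a synchronicity of 0.84 at the transition state. The blind forecast that the transition state would be central does not hold: this is an early transition state.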